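On seeing the structures, the forecaster thought of the conjugated chain that links the methyl group to the imine nitrogen. The step as drawn is `O=[N+]([O-])c1ccc(/[N:4]=[CH:9]/[CH:2]=[CH:8]\[CH3:3])cc1>>O=[N+]([O-])c1ccc([NH:4]/[CH:9]=[CH:2]\[CH:8]=[CH2:3])cc1`. As drawn, from left to right, this step is a [1,5] sigmatropic shift of hydrogen from a methyl group, cis to the imine carbon and facing the lone pair of nitrogen, to the nitrogen of a 1-azadiene, giving a dienamine. In the drawing H3 stands on C3 in the reactant and on N4 in the product, so H3-C3 breaks and H3-N4 forms. In the reactant C3 is a methyl carbon with three hydrogens and N4 an imine nitrogen; in the product C3 is a methylene end with two. Along the chain C9-N4 drops to a single bond and C8-C2 drops to a single bond, while C2-C9 and C3-C8 each rise to a double bond. The nitrophenyl group stays on N4 on both sides of the arrow.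

The forecaster reasoned that two costs would set the barrier: bending the chain into a cyclic array and partly breaking a strong carbon-hydrogen bond. It thought that the nitrogen lone pair would give that breaking bond little help. The forecaster argued that the nitrophenyl group would pull electron density from nitrogen and make it a poorer hydrogen acceptor. That electron-poor nitrogen should keep the barrier up. The forecaster pictured the hydrogen between carbon and nitrogen at the transition state. It reasoned that a nitrogen-hydrogen bond was shorter at rest than a carbon-hydrogen bond, and that the breaking distance should therefore be the longer of the two. The structure as a whole should look neither reactant-like nor product-like.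

The calculation supplies the energies, and energies are given in free energy (harmonic, 1 M) at PBE0-D3(BJ)/def2-TZVP//B3LYP-D3(BJ)/def2-SVP in the gas phase and a barrier is counted from the minimum at the reactant end of the path, unless something else is named. Across the whole step it gives a reaction energy of 0.6 kcal/mol between the minima at the two ends of the path, in free energy (harmonic, 1 M) at PBE0-D3(BJ)/def2-TZVP//B3LYP-D3(BJ)/def2-SVP in the gas phase. The climb to the transition state comes out as a barrier of 22.7 kcal/mol above the minimum at the reactant end of the path, in free energy (harmonic, 1 M) at PBE0-D3(BJ)/def2-TZVP//B3LYP-D3(BJ)/def2-SVP in the gas phase. The blind forecast of 33.0 kcal/mol for the barrier in free energy (harmonic, 1 M) above the minimum at the reactant end of the path at PBE0-D3(BJ)/def2-TZVP//B3LYP-D3(BJ)/def2-SVP in the gas phase turned out 10.3 kcal/mol too high. The path runs in one stage.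

The geometry of the transfer comes next, beginning at the methyl carbon. The path opens with H3-C3 at 1.10 Å at the reactant end of the path, and then comes H3-C3 at 1.38 Å at the transition state. The forecast of 1.40 Å for H3-C3 turned out 0.02 Å too long, which counts as a hit. On the nitrogen side the path ends with H3-N4 at 1.02 Å at the product end of the path, and the saddle point holds H3-N4 at 1.35 Å at the transition state. The forecast of 1.32 Å for H3-N4 turned out 0.03 Å too short, which counts as a hit.

The look of the transition state is the remaining question. In what follows, by bond order is meant the Wiberg bond order in the IAO basis, by charge the IAO charge, at B3LYP-D3(BJ)/def2-SVP. Charges enter with H3 with a charge of 0.16 e at the reactant end of the path and C3 with a charge of -0.39 e. The saddle point carries H3 with a charge of 0.21 e at the transition state and C3 with a charge of -0.44 e. The two bonds to H3 reach an H3-N4 bond order of 0.42 and an H3-C3 bond order of 0.46. Along the chain stand a C9-N4 bond order of 1.47 and a C8-C2 bond order of 1.46. The remaining two links carry a C2-C9 bond order of 1.37 and a C3-C8 bond order of 1.37. In terms of progress, H3-N4 stands at 48% of its change in bond order, and H3-C3 stands at 52% of its change in bond order. On average the two forming and breaking bonds stand at 50% of their change in bond order, alongside a synchronicity of 0.96 at the transition state. The blind forecast that the transition state would be central holds: the transition state is central.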